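`C[N:8]=[N+:1]=[N-:5].CC[C:6](C(=O)OC)=[CH2:3]>>CC[C@:6]1(C(=O)OC)[N:8](C)[N:1]=[N:5][CH2:3]1`

`C[N:8]=[N+:1]=[N-:5].COC(=O)[C:6](CO)=[CH2:3]>>COC(=O)[C@@:6]1(CO)[N:8](C)[N:1]=[N:5][CH2:3]1`

Read from left to right, both reactions drawn here are of one class: each is a 1,3-dipolar cycloaddition of an azide to an alkene.

Both the ethyl member and the hydroxymethyl member start from methyl azide, a chain of three nitrogen atoms. N8 carries the methyl group, the central N1 carries a formal positive charge, and the terminal N5 carries a formal negative charge. The second molecule in each reaction is an alkene with the double bond C6-C3. C3 is an unsubstituted methylene end, and C6 bears a methyl ester group. Two bonds form in each reaction, N8-C6 and N5-C3, and no bond breaks as drawn. C6-C3 drops to a single bond, and N8-N1 drops to a single bond. N1-N5 is drawn double on both sides. The one group that is changed stands directly on C6, an atom that takes on a new bond. In both groups a methylene carbon is attached to C6; it carries a methyl group in the ethyl member and a hydroxyl group in the hydroxymethyl member. Each product is a triazoline, a neutral ring of five atoms that runs C6, N8, N1, N5, C3 and back to C6. In it, C6 is a stereocentre that holds the ester group and the changed group.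

A barrier means, for both members, the height above the separated molecules; every barrier below is computed at B3LYP-D3(BJ)/def2-SVP in the gas phase; both kinds of energy are computed on one set of geometries, optimised at B3LYP-D3(BJ)/def2-SVP, with the harmonic frequencies from there; at 1.0 kcal/mol or less a gap counts as too close to call; a zero-point-corrected energy holds the electronic energy and the zero-point energy of the harmonic vibrations.

The ethyl member comes to a barrier of 10.5 kcal/mol in electronic energy, the hydroxymethyl member to one of 8.1 kcal/mol: the hydroxymethyl member has the lower barrier, by 2.4 kcal/mol.

The ethyl member's barrier stands at 11.6 kcal/mol and the hydroxymethyl member's at 9.3 kcal/mol in the zero-point-corrected energy; the gap is 2.3 kcal/mol, and the lower barrier is the hydroxymethyl member's.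

The change from electronic energy to the zero-point-corrected energy moves the ethyl member's barrier by +1.1 kcal/mol and the hydroxymethyl member's by +1.2 kcal/mol: the gap (the hydroxymethyl member's barrier less the ethyl member's) goes from -2.4 kcal/mol to -2.3 kcal/mol and so moves by 0.1 kcal/mol.

With 837 pairs of 758 reactions of this class counted, barriers move by 1.2 kcal/mol in the median, gaps by 0.1 kcal/mol, each taken without its sign; in eight of ten pairs the gap moves by 0.2 kcal/mol at most; the order that is called in electronic energy, in 487 pairs, stands in the zero-point-corrected energy in 466, is turned round in none and is too close to call in 21; the class's count takes in this pair too.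

Should a further pair of this class come up, the gap in the zero-point-corrected energy is usually found within 0.2 kcal/mol of the gap in electronic energy; a single barrier is another matter: its median move, 1.2 kcal/mol, is at least twice the gap's, 0.1 kcal/mol; the 0.2 kcal/mol comes from the spread of the gaps' moves and says nothing of the error of the harmonic treatment.

Worked on this pair: a move of 0.1 kcal/mol, within the allowance of 0.2 kcal/mol; the pair's order holds: the hydroxymethyl member has the lower barrier in electronic energy and in the zero-point-corrected energy.

How often such an estimate holds was counted on some computed cases of the class; for further cases it may hold less often.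

Outside that comparison, on the same geometries, the more reliable ωB97M-V/def2-TZVP gives electronic barriers of 16.6 kcal/mol for the ethyl member and 16.0 kcal/mol for the hydroxymethyl member. By those values the two barriers are too close to rank. With zero-point energy, by the same corrections as above, they become 17.7 kcal/mol for the ethyl member and 17.2 kcal/mol for the hydroxymethyl member, so there the two barriers are too close to rank.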